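Notes to self on one ring closure with four alkyne partners. Start with the part that never changes, `COC(=O)C[N+:3](=[CH2:7])[O-:5]`. C7 is a plain methylene end, double-bonded to N3. N3 carries the formal plus charge, O5 carries the formal minus charge, and the third substituent on N3 is a methylene bearing the methyl ester. The other partner, in its methoxymethyl form, is `COCC[C:8]#[CH:6]`. C6 is the terminal alkyne carbon with its one hydrogen, and C8 is the internal alkyne carbon with a methylene on it. That methylene is the place where the members part ways.

Whole reaction as drawn, for that member: `COC(=O)C[N+:3](=[CH2:7])[O-:5].COCC[C:8]#[CH:6]>>COCC[C:8]1=[CH:6][O:5][N:3](CC(=O)OC)[CH2:7]1`. Two bonds form, C7-C8 and O5-C6. C7-N3 drops to a single bond, and C8-C6 is drawn triple on the left and double on the right. The formal charges on N3 and O5 are gone from the drawn product. Every member does this same thing, and the reacting atoms at the transition state form a ring of five atoms: N3, O5, C6, C8 and C7.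

Now the variation. The other three alkynes are `[CH:6]#[C:8]Cc1ncco1`, `[CH:6]#[C:8]COCC` and `[CH:6]#[C:8]COC(=O)OC`. In all four, the varied group hangs on the methylene attached to C8, so the first changed atom lies two bonds from C8 and no reacting atom is touched. C6 carries the same hydrogen throughout, and the side with C7, N3 and O5 is identical in every member.

Sorting by the atom bonded to that methylene gives two pairs. The ethoxy and methoxycarbonyloxy members have oxygen there. In the ethoxy member that oxygen continues to an ethyl group; in the methoxycarbonyloxy member it continues to a carbonyl carbon with a methoxy group on it. The methoxymethyl and oxazol-2-yl members have carbon there. In the methoxymethyl member it is a second methylene, with the ether oxygen one bond along. In the oxazol-2-yl member it is a carbon of a five-membered ring containing one oxygen and one nitrogen, and this carbon is bonded to both of them.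

Open questions for later me: how high is each barrier, and what else changes from member to member along with it?

Here the level is ωB97M-V/def2-TZVP//B3LYP-D3(BJ)/def2-SVP in the gas phase, energies are told in electronic energy and a barrier is measured from the separated molecules, save where something else is named. In rising order of the barrier in electronic energy above the separated molecules at ωB97M-V/def2-TZVP//B3LYP-D3(BJ)/def2-SVP in the gas phase: the methoxycarbonyloxy member, 9.4 kcal/mol, and the ethoxy member, 10.0 kcal/mol, and the oxazol-2-yl member, 10.3 kcal/mol, about the same; the methoxymethyl member, 12.7 kcal/mol. Those values span a range of 3.3 kcal/mol between the lowest and the highest value of the barrier in electronic energy above the separated molecules at ωB97M-V/def2-TZVP//B3LYP-D3(BJ)/def2-SVP in the gas phase in the series.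

Take one other quantity at a time, reaction energy to begin with. All four close the same ring with the same bonds, and only the group on the methylene is different. Does the reaction energy go along with the barrier? In rising order of the reaction energy in electronic energy between the separate, relaxed molecules of the two sides at ωB97M-V/def2-TZVP//B3LYP-D3(BJ)/def2-SVP in the gas phase: the oxazol-2-yl member, -55.3 kcal/mol, and the methoxycarbonyloxy member, -55.0 kcal/mol, and the methoxymethyl member, -54.3 kcal/mol, about the same; the ethoxy member, -53.1 kcal/mol.

Next quantity: how far the bonds have come at the saddle point. Bond orders are Wiberg bond orders in the IAO basis, at B3LYP-D3(BJ)/def2-SVP. The transition state is early in all four members. Which of the two new bonds has come further, and does the answer shift with the group on the methylene? Begin with the carbon-on-methylene case that has the second methylene. C7-C8 has made 34% of its change in bond order at the transition state of the methoxymethyl member, and O5-C6 has made 29% of its change in bond order. C7-C8 and O5-C6 are about equally far along at the transition state of the methoxymethyl member.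

Now a case with oxygen on the methylene, the one with the carbonyl carbon. C7-C8 has made 32% of its change in bond order at the transition state of the methoxycarbonyloxy member, and O5-C6 has made 28% of its change in bond order. At the transition state of the methoxycarbonyloxy member, C7-C8 and O5-C6 are about equally far along.

For the remaining pair, the averages will do for my purposes. The two forming bonds have made 30% of their change in bond order on average at the transition state of the oxazol-2-yl member, and the two forming bonds have made 31% of their change in bond order on average at the transition state of the ethoxy member.

Last thing to write down: how evenly do the two new bonds change in each member? The calculation finds a synchronicity of 0.93 at the transition state of the methoxymethyl member and a synchronicity of 0.95 at the transition state of the oxazol-2-yl member. Beside those stand a synchronicity of 0.94 at the transition state of the ethoxy member and a synchronicity of 0.94 at the transition state of the methoxycarbonyloxy member.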